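`CC(=O)[N-:1]/[N+:6](C)=[N:3]/C.COC(=O)[CH:5]=[CH2:4]>>COC(=O)[C@H:5]1[N:3](C)[N:6](C)[N:1](C(C)=O)[CH2:4]1`

`CC(=O)[N-:1]/[N+:6](C)=[N:3]/C.C[CH:5]=[CH2:4]>>CC(=O)[N:1]1[N:6](C)[N:3](C)[C@H:5](C)[CH2:4]1`

The two reactions shown share their class: either one, taken from left to right as drawn, is a 1,3-dipolar cycloaddition of an azimine to an alkene.

The methoxycarbonyl member and the methyl member start from one and the same azimine, a chain of three nitrogen atoms, N1, N6 and N3. On the left-hand side, N1 carries an acetyl group and a formal negative charge, N6 carries a methyl group and a formal positive charge, and N3 carries a methyl group, with a double bond joining N3 and N6. The partner in each reaction is an alkene with a double bond between C5 and C4, and C4 is a methylene end. The right-hand side of each reaction is one neutral molecule, with a five-membered ring of N1, N6, N3, C5 and C4. Two bonds form, N3-C5 and N1-C4. N3-N6 drops to a single bond, C5-C4 drops to a single bond, and both formal charges are gone. The one group that is changed is the substituent on C5: a methoxycarbonyl group in the methoxycarbonyl member and a methyl group in the methyl member. On both sides of each reaction, this group is attached directly to C5, an atom whose bonds change. Its own atoms take part in none of the bonds that change.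

One definition serves both members: right-hand side less left-hand side, taken between the separate, relaxed molecules of the two sides; the structures of reactants and products were optimised once, at B3LYP-D3(BJ)/def2-SVP, and both levels use them; only the level changes; the reaction energies stay electronic and in the gas phase; which member has the lower, that is the more negative, reaction energy is said only for differences above 1.0 kcal/mol.

At B3LYP-D3(BJ)/def2-SVP the methoxycarbonyl member shows a reaction energy of -48.0 kcal/mol, the methyl member one of -44.9 kcal/mol, so that the methoxycarbonyl member lies 3.1 kcal/mol lower.

The methoxycarbonyl member's reaction energy at ωB97M-V/def2-TZVP amounts to -49.4 kcal/mol, the methyl member's to -47.0 kcal/mol; the methoxycarbonyl member's reaction energy is the lower of the two, by 2.4 kcal/mol.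

The difference, the methyl member's reaction energy less the methoxycarbonyl member's, is itself a reaction energy: that of a formal exchange, the methyl member's reaction run forwards and the methoxycarbonyl member's run backwards.

Putting ωB97M-V/def2-TZVP in place of B3LYP-D3(BJ)/def2-SVP shifts the methoxycarbonyl member's reaction energy by -1.4 kcal/mol and the methyl member's by -2.1 kcal/mol; that takes the difference from +3.1 kcal/mol to +2.4 kcal/mol: a change of 0.7 kcal/mol.

For this class the count runs over 300 pairs, which draw on 222 reactions: one reaction energy shifts by 1.4 kcal/mol and a pair's difference by 0.8 kcal/mol (median sizes); in eight pairs out of ten the difference changes by 1.4 kcal/mol at most; a lower member is named at B3LYP-D3(BJ)/def2-SVP in 235 pairs; at ωB97M-V/def2-TZVP that member stays lower in 214, gives way in none, and the call is too close in 21; this pair is one of the pairs counted for the class.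

On a further pair from this class, take the difference as it stands at B3LYP-D3(BJ)/def2-SVP and use that value at ωB97M-V/def2-TZVP: eight pairs out of ten stay within 1.4 kcal/mol; the lower member stays the lower in 214 of 235 pairs that can be ranked; single reaction energies are shifted more, but less than twice as much: 1.4 kcal/mol against 0.8 kcal/mol in the median; agreement between the two settings is counted; the accuracy of either level is a separate matter.

Held against that rule, this pair's difference changes by 0.7 kcal/mol, within the rule's 1.4 kcal/mol; at B3LYP-D3(BJ)/def2-SVP as at ωB97M-V/def2-TZVP, the lower reaction energy belongs to the methoxycarbonyl member.

How often such an estimate holds was counted on some computed cases of the class; for further cases it may hold less often.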